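Structures first, as drawn: `C[C:7](C)=[N+:3]=[N-:9].C[C:8]#[C:5]C(F)(F)F>>C[C:7]1(C)[N:3]=[N:9][C:8](C)=[C:5]1C(F)(F)F`. C7 carries two methyl groups and is bonded to N3, and N9 is the terminal nitrogen. On the alkyne, C8 carries a methyl group and C5 carries the trifluoromethyl group. In the product, the carbon with the two methyl groups is bonded to the carbon with the trifluoromethyl group, and the methyl-bearing C8 is bonded to N9.

As drawn, from left to right, this step is a 1,3-dipolar cycloaddition of a diazo compound to an alkyne.

Two bonds form, C7-C5 and N9-C8. C7-N3 drops to a single bond, and C5-C8 is triple on the left and double on the right. The formal charges on N3 and N9 are gone in the product, whose ring has five atoms as drawn. At the saddle point, the reacting atoms form a ring of five atoms.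

Geometry note: the saddle point and the minima on both sides were optimised at B3LYP-D3(BJ)/def2-SVP, and every other level here is a single point on those structures.

Open questions: how high is the barrier at the geometry's own level, what does the reaction energy come to, and how far does each number differ from level to level?

What follows is electronic energy at B3LYP-D3(BJ)/def2-SVP in the gas phase, with each barrier counted from the separated molecules, wherever nothing else is named. The calculation finds a 4.5 kcal/mol barrier in electronic energy above the separated molecules at B3LYP-D3(BJ)/def2-SVP in the gas phase. For the whole step it has a reaction energy that comes to -60.1 kcal/mol in electronic energy between the separate, relaxed molecules of the two sides at B3LYP-D3(BJ)/def2-SVP in the gas phase.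

Now the other levels, one at a time. Three of them share a basis set. I take those one functional after another, then the remaining two, which share a second basis set.

What comes out at the first of the three? The saddle point comes with an 11.2 kcal/mol barrier in electronic energy above the separated molecules at B3LYP/6-31G(d)//B3LYP-D3(BJ)/def2-SVP in the gas phase. The step as a whole carries a reaction energy that comes to -54.7 kcal/mol in electronic energy between the separate, relaxed molecules of the two sides at B3LYP/6-31G(d)//B3LYP-D3(BJ)/def2-SVP in the gas phase. Set against B3LYP-D3(BJ)/def2-SVP, B3LYP/6-31G(d)//B3LYP-D3(BJ)/def2-SVP raises the barrier, counted from the separated molecules, by 6.7 kcal/mol; both barriers are in electronic energy in the gas phase.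

On to the second of the three. This single point yields a 3.4 kcal/mol barrier in electronic energy above the separated molecules at B3LYP-D3(BJ)/6-31G(d)//B3LYP-D3(BJ)/def2-SVP in the gas phase. For the two sides, note a reaction energy that comes to -63.3 kcal/mol in electronic energy between the separate, relaxed molecules of the two sides at B3LYP-D3(BJ)/6-31G(d)//B3LYP-D3(BJ)/def2-SVP in the gas phase. Set against B3LYP-D3(BJ)/def2-SVP, B3LYP-D3(BJ)/6-31G(d)//B3LYP-D3(BJ)/def2-SVP lowers the barrier, counted from the separated molecules, by 1.1 kcal/mol; both barriers are in electronic energy in the gas phase.

The third of the three uses another functional on the same basis set. Its single point has a 6.2 kcal/mol barrier in electronic energy above the separated molecules at M06-2X/6-31G(d)//B3LYP-D3(BJ)/def2-SVP in the gas phase. Across the step stands a reaction energy that comes to -66.4 kcal/mol in electronic energy between the separate, relaxed molecules of the two sides at M06-2X/6-31G(d)//B3LYP-D3(BJ)/def2-SVP in the gas phase. Set against B3LYP-D3(BJ)/def2-SVP, M06-2X/6-31G(d)//B3LYP-D3(BJ)/def2-SVP raises the barrier, counted from the separated molecules, by 1.7 kcal/mol; both barriers are in electronic energy in the gas phase.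

Same functional, second basis set: what now? The saddle point carries a 9.9 kcal/mol barrier in electronic energy above the separated molecules at M06-2X/def2-TZVP//B3LYP-D3(BJ)/def2-SVP in the gas phase. The two sides come with a reaction energy that comes to -58.1 kcal/mol in electronic energy between the separate, relaxed molecules of the two sides at M06-2X/def2-TZVP//B3LYP-D3(BJ)/def2-SVP in the gas phase. Set against B3LYP-D3(BJ)/def2-SVP, M06-2X/def2-TZVP//B3LYP-D3(BJ)/def2-SVP raises the barrier, counted from the separated molecules, by 5.4 kcal/mol; both barriers are in electronic energy in the gas phase.

One level remains, on that second basis set. Here the calculation has an 8.2 kcal/mol barrier in electronic energy above the separated molecules at ωB97M-V/def2-TZVP//B3LYP-D3(BJ)/def2-SVP in the gas phase. The step as a whole shows a reaction energy that comes to -63.4 kcal/mol in electronic energy between the separate, relaxed molecules of the two sides at ωB97M-V/def2-TZVP//B3LYP-D3(BJ)/def2-SVP in the gas phase. Set against B3LYP-D3(BJ)/def2-SVP, ωB97M-V/def2-TZVP//B3LYP-D3(BJ)/def2-SVP raises the barrier, counted from the separated molecules, by 3.7 kcal/mol; both barriers are in electronic energy in the gas phase.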